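Groups at the reacting atoms, read straight off the drawing: `O=[N+]([O-])c1cccc([C:9]([CH:3]=[C:1]=[O:6])=[O:4])c1.C[C:10]#[CH:8]>>C[c:10]1[o:4][c:9](-c2cccc([N+](=O)[O-])c2)[cH:3][c:1](=[O:6])[cH:8]1`. The step drawn here, read from left to right, is a [4+2] cycloaddition of an alpha-oxoketene with an alkyne to a 4H-pyran-4-one.

Left side: a ketone whose carbonyl carbon C9 bears O4 and an aryl ring, with a nitro group meta to C9 on that ring. The other neighbour of C9 is C3, which carries one hydrogen and is double-bonded to C1. C1 is the ketene carbon, double-bonded to O6. So O4 and C1 are the two ends of the chain O4, C9, C3, C1: four atoms linked by a double, a single and a double bond. Right side: propyne, with a methyl group on the internal alkyne carbon C10 and one hydrogen on the terminal carbon C8.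

Note to self on which end goes where: the oxygen end of the chain meets the methyl-bearing carbon, and the ketene carbon meets the terminal carbon. Two bonds form: O4-C10 and C1-C8. Inside the chain, C9-C3 rises to a double bond, and O4-C9 and C3-C1 each drop to a single bond. The triple bond C10-C8 ends up as a double bond. The product holds one new six-membered ring. Its oxygen, O4, links C9 and C10. C9 keeps the aryl ring, C10 keeps the methyl group, C1 bears O6 as the ring's ketone oxygen, and C3 and C8 each keep their hydrogen.

Both barriers are electronic energies in the gas phase, counted from the separated molecules, on geometries from B3LYP-D3(BJ)/def2-SVP. This step's barrier reads 11.8 kcal/mol at B3LYP-D3(BJ)/def2-SVP and 19.4 kcal/mol at ωB97M-V/def2-TZVP, a move by +7.6 kcal/mol. For that change the class's median is +7.3 kcal/mol over 47 steps computed alike; eight of ten lie between +6.1 kcal/mol and +8.3 kcal/mol; this step lies inside that span. A next step of this class computed alike: its barrier at B3LYP-D3(BJ)/def2-SVP plus the class's median, give or take 1.2 kcal/mol, is what to expect at ωB97M-V/def2-TZVP: it held in eight of ten or more of these steps. Held against this step: the sum, 19.1 kcal/mol, lies 0.3 kcal/mol from the barrier at ωB97M-V/def2-TZVP, 19.4 kcal/mol: inside the allowance.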